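`O=[S:7]1(=O)[CH2:2][C:9](c2ccccc2)=[C:3](c2ncco2)[CH2:1]1>>O=[S:7]=O.c1ccc([C:9](=[CH2:2])[C:3](c2ncco2)=[CH2:1])cc1`

`COC(=O)[C:3]1=[C:9](c2ccccc2)[CH2:2][S:7](=O)(=O)[CH2:1]1>>COC(=O)[C:3]([C:9](c1ccccc1)=[CH2:2])=[CH2:1].O=[S:7]=O`

Taken from left to right as drawn, the one reaction is a cheletropic loss of sulfur dioxide from a 3-sulfolene to a diene and so is the other.

The single change between the two structures is the group on C3: the oxazol-2-yl member carries an oxazol-2-yl ring there, bound through the ring carbon that stands between its nitrogen and its oxygen, and the methoxycarbonyl member carries a methoxycarbonyl group, bound through its carbonyl carbon. On the left-hand side of each reaction stands one molecule, a five-membered ring of S7, C1, C3, C9 and C2, with two oxygens on S7, a phenyl ring on C9 and a double bond between C9 and C3. On the right-hand side stand two molecules: sulfur dioxide, which holds S7, and an open-chain diene, whose carbon chain runs C2, C9, C3, C1. In both reactions C2-S7 and C1-S7 break, and the ring opens. C2-C9 and C3-C1 rise to double bonds, and C9-C3 drops to a single bond. The changed group stands directly on C3, an atom whose bonds change, on each side. On the left-hand side C3 is a ring atom bonded to C1 and C9, and C1 alone separates it from S7. On the right-hand side the group stands on an inner carbon of the diene, between the C3-C1 double bond and the C9-C3 single bond.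

Either member's reaction energy is a difference between the separate, relaxed molecules of the two sides: right-hand side less left-hand side; the reaction energies compared come from the single level B3LYP-D3(BJ)/def2-SVP, for the gas phase; which member has the lower, that is the more negative, reaction energy is said only for differences above 1.0 kcal/mol; reactants and products keep the structures optimised at B3LYP-D3(BJ)/def2-SVP, where their harmonic frequencies are computed as well; in the zero-point-corrected energy each molecule's electronic energy is raised by the zero-point energy of its harmonic vibrations. Taken in electronic energy, the reaction energy is 10.6 kcal/mol in the oxazol-2-yl member's case and 9.0 kcal/mol in the methoxycarbonyl member's; the methoxycarbonyl member's reaction energy is the lower of the two, by 1.6 kcal/mol. The reaction energies in the zero-point-corrected energy are 7.1 kcal/mol (the oxazol-2-yl member) and 5.6 kcal/mol (the methoxycarbonyl member); the methoxycarbonyl member's reaction energy is the lower of the two, by 1.5 kcal/mol. The methoxycarbonyl member's reaction energy less the oxazol-2-yl member's equals the energy of an exchange on paper, in which the methoxycarbonyl member's reaction runs forwards and the oxazol-2-yl member's backwards. On going from electronic energy to the zero-point-corrected energy the reaction energy of the oxazol-2-yl member shifts by -3.5 kcal/mol, the one of the methoxycarbonyl member by -3.4 kcal/mol; that takes the difference from -1.6 kcal/mol to -1.5 kcal/mol: a change of 0.1 kcal/mol. The count for this class covers 365 pairs built from 285 reactions: signs aside, the median is 3.4 kcal/mol for a reaction energy's shift and 0.1 kcal/mol for a difference's change, and 0.3 kcal/mol bounds the change in eight pairs out of ten; ranking is possible in electronic energy for 269 pairs: in the zero-point-corrected energy the ranking comes out the same in 264, opposite in none, too close to call in 5; this pair was itself counted. On a further pair from this class, no correction is applied: the difference in electronic energy is taken over in the zero-point-corrected energy, and eight times out of ten that misses by 0.3 kcal/mol or less; in 264 of the 269 ranked pairs the lower member stays the same; single reaction energies are shifted at least twice as much, 3.4 kcal/mol against 0.1 kcal/mol in the median; whether the harmonic treatment is right in itself, these counts do not say. Held against that rule, this pair's difference changes by 0.1 kcal/mol, within the rule's 0.3 kcal/mol; and the methoxycarbonyl member keeps the lower reaction energy from electronic energy to the zero-point-corrected energy.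

How often such an estimate holds was counted on some computed cases of the class; for further cases it may hold less often.

A basis as small as def2-SVP describes oxidised sulfur poorly. With the geometries unchanged, a better level, ωB97M-V/def2-TZVP, gives electronic reaction energies of +18.8 kcal/mol for the oxazol-2-yl member and +17.2 kcal/mol for the methoxycarbonyl member.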